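Exam question: starting from the two molecules drawn below, follow the reaction along its path and say how high its barrier is and where its transition state lies.

The reaction as drawn is `CC(=O)/[CH:2]=[N+:7](/C)[O-:5].CC(=O)N(C)[CH:3]=[CH2:9]>>CC(=O)N(C)[C@@H:3]1[C@@H:2](C(C)=O)[N:7](C)[O:5][CH2:9]1`. In the left-hand molecule, `CC(=O)/[CH:2]=[N+:7](/C)[O-:5]`, C2 carries one hydrogen and an acetyl group and is double-bonded to N7. N7 is drawn with a plus sign; it also bears a methyl group and O5, which is drawn with a minus sign. So C2, N7 and O5 form a chain of three atoms, with a carbon at one end and an oxygen at the other. In the second molecule, `CC(=O)N(C)[CH:3]=[CH2:9]`, C3 and C9 share a double bond. C9 is a methylene end, and C3 carries one hydrogen and a nitrogen that bears a methyl group and an acetyl group.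

As drawn, from left to right, this step is a 1,3-dipolar cycloaddition of a nitrone to an alkene.

Comparing the two sides of the arrow, C2-C3 forms and O5-C9 forms, which makes two new bonds. C2-N7 drops to a single bond. C3-C9 drops to a single bond. In the product, `CC(=O)N(C)[C@@H:3]1[C@@H:2](C(C)=O)[N:7](C)[O:5][CH2:9]1`, the atoms C2, N7, O5, C9 and C3 stand in a ring of five: the chain supplies three ring atoms and the double bond of the second molecule the other two. C2 still carries the acetyl group and C3 its nitrogen, so these two groups sit on neighbouring ring atoms.

The height of the climb and the place of its top remain to be found. For the energies, here the level is B3LYP-D3(BJ)/def2-SVP in the gas phase, energies are told in electronic energy and a barrier is measured from the complex of the two partners, save where something else is named. For the bonds, bond orders are Wiberg bond orders in the IAO basis.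

The atom pairs to watch on the climb are C2 with C3 and O5 with C9. 26% into the stretch of the path in which the bonds change, the electronic energy at B3LYP-D3(BJ)/def2-SVP in the gas phase stands at 12.5 kcal/mol above the complex of the two partners; C2-C3 is 2.45 Å long (bond order 0.14), O5-C9 is 2.20 Å long (0.18).

Where does the transition state lie? The transition state comes at 54% of the stretch of the path in which the bonds change.

How high is the barrier? In the calculation the step has a barrier of 19.0 kcal/mol at B3LYP-D3(BJ)/def2-SVP in the gas phase, in electronic energy, above the complex of the two partners. Beside it stands a barrier of 20.6 kcal/mol at ωB97M-V/def2-TZVP//B3LYP-D3(BJ)/def2-SVP in the gas phase, in electronic energy, above the complex of the two partners.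

How far have the two forming bonds come at the transition state? Early or late is judged here by the bond orders: on average the two forming bonds have come 46% of their way at the transition state (early under 40%, late over 60%), which makes it central; the place on the way, in per cent of the stretch, is a second measure. The path runs in one stage.

At the transition state the reacting atoms form a ring of five atoms, in the endo form and s-cis: the non-reacting carbonyl group on C2 has its oxygen on the same side of its bond to C2 as the double bond C2-N7.

On the way down, the bonds to read are again C2-C3 and O5-C9. 96% into the stretch of the path in which the bonds change, the electronic energy at B3LYP-D3(BJ)/def2-SVP in the gas phase stands at 5.7 kcal/mol below the complex of the two partners; C2-C3 is 1.68 Å long (bond order 0.87), O5-C9 is 1.49 Å long (0.91). The point at 96% of that stretch is not the path's end: its energy stands 12.7 kcal/mol above the minimum at the product end of the path. The calculation gives a reaction energy of -18.4 kcal/mol at B3LYP-D3(BJ)/def2-SVP in the gas phase, in electronic energy, between the minima at the two ends of the path.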